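`C[N+:9](=[CH2:10])[C-:1](c1ccco1)[CH:3]=[C:4](C)[CH3:8]>>C[N:9]([CH3:10])/[C:1](c1ccco1)=[CH:3]\[C:4](C)=[CH2:8]`

`CC[C-:1]([N+:9](C)=[CH2:10])[CH:3]=[C:4](C)[CH3:8]>>CC/[C:1]([N:9](C)[CH3:10])=[CH:3]/[C:4](C)=[CH2:8]`

Read from left to right, both reactions drawn here are of one class: each is a [1,6] shift of hydrogen from a methyl group, cis to the dipole on the far carbon of the vinyl group, to the methylene end of a vinyl azomethine ylide, giving an N-methyl-1-aminodiene.

The single change between the two structures stands on C1: the 2-furyl member carries a 2-furyl group there, and the ethyl member carries an ethyl group. The rest of the drawing is the same in both. Each reactant is an uncharged molecule with separated formal charges. N9 bears the positive charge, a methyl group and the methylene carbon C10, and C1, bonded to N9, bears the negative charge. C1 is also bonded to C3, and C3 is double-bonded to C4, which holds two methyl groups; one of these is C8, the carbon that bears H8. In both reactions H8-C10 forms and H8-C8 breaks. C8-C4 rises to a double bond, and C3-C1 rises to a double bond. C4-C3 drops to a single bond, and N9-C10 drops to a single bond. The varied group is bonded directly to C1, an atom that gains a bond to C3. C1 stands two bonds from C10 and three from C8. In each product, C10 is a methyl group on N9, which now holds two methyl groups, and C1 carries this amino nitrogen and the varied group at one end of a diene running through C3 and C4 to C8.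

Gaps of 1.0 kcal/mol or less are left uncalled; the level B3LYP-D3(BJ)/def2-SVP and the gas phase apply to every barrier here; both kinds of energy rest on the geometries computed at B3LYP-D3(BJ)/def2-SVP, and the harmonic frequencies are computed there too; a barrier means, for both members, the height above the reactant at its lowest located minimum; a free energy here means 298.15 K and an ideal gas at 1 atm for every molecule. The 2-furyl member's barrier stands at 7.3 kcal/mol and the ethyl member's at 5.7 kcal/mol in electronic energy; the ethyl member's is the lower by 1.6 kcal/mol. In free energy the calculation gives 5.9 kcal/mol for the 2-furyl member and 3.9 kcal/mol for the ethyl member; the gap is 2.0 kcal/mol, and the lower barrier is the ethyl member's. The barriers move by -1.4 kcal/mol for the 2-furyl member and by -1.8 kcal/mol for the ethyl member between electronic energy and free energy; the gap between the two, counted as the ethyl member's barrier less the 2-furyl member's, changes from -1.6 kcal/mol to -2.0 kcal/mol, by 0.4 kcal/mol. Taking the counted pairs of the class together, 41 pairs of 49 reactions, a barrier's move has a median size of 0.5 kcal/mol, a gap's move one of 0.4 kcal/mol, and eight of ten gaps move by no more than 1.0 kcal/mol; the order that is called in electronic energy, in 23 pairs, stands in free energy in 17, is turned round in none and is too close to call in 6; the count takes in this pair too. For a further pair of this class, the gap in free energy is usually found within 1.0 kcal/mol of the gap in electronic energy; a barrier by itself moves by 0.5 kcal/mol in the median, more than a gap (0.4 kcal/mol) but less than twice as far; these numbers are on the change of the kind of energy alone, not on how true the harmonic treatment is. The gap of this pair moves by 0.4 kcal/mol, which lies within the 1.0 kcal/mol that covers eight cases of ten; the ethyl member has the lower barrier in electronic energy and in free energy alike: the order holds.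

How often such an estimate holds was counted on some computed cases of the class; for further cases it may hold less often.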